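`CC[C@:5](C1CCC1)([C:7](=[O:6])[O-:8])[N+:9](=[O:2])[O-:3]`

Let us begin with what sits on C5. That carbon carries an ethyl group, a cyclobutyl ring, the carboxylate carbon C7 and the nitro nitrogen N9, four groups in all, and it is a stereocentre as drawn. C7 bears two oxygens: O6 is drawn double and O8 is drawn single with a negative charge. N9 bears two oxygens as well: O2 is drawn double and O3 is drawn single with a negative charge, and N9 itself has a formal plus. We count one net negative charge on the left.

Here is the whole step on the board: `CC[C@:5](C1CCC1)([C:7](=[O:6])[O-:8])[N+:9](=[O:2])[O-:3]>>CC/[C:5](C1CCC1)=[N+:9](\[O-:2])[O-:3].[C:7](=[O:6])=[O:8]`.

The step drawn here, read from left to right, is a loss of carbon dioxide from a nitroacetate anion.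

Reading across the arrow, C7-C5 breaks. O8-C7 rises to a double bond, so C7 leaves as neutral carbon dioxide. C5-N9 rises to a double bond, and N9-O2 drops to a single bond. On the right, O2 and O3 are each drawn with a negative charge, and C5 has three neighbours.

What would we say about this climb from the drawing alone? The forecaster reasoned that the electron pair left on C5 would flow straight into the nitro group. It reasoned that the negative charge should end up spread over O2 and O3. The forecaster argued that the nitro group would accept charge during the stretching of C7-C5, and that this should lower the barrier. Against that, it argued that the well-solvated carboxylate would be partly desolvated at the saddle point. The forecaster expected a downhill step in electronic energy. It reasoned that carbon dioxide and the spread-out anion should outweigh the loss of the carbon-carbon bond.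

Now we can ask how high the climb is. We settle our terms first: what follows is electronic energy at ωB97M-V/def2-TZVP on geometries from B3LYP-D3(BJ)/ma-def2-SVP (with p functions on hydrogen) in a conductor-like polarizable continuum model of water, with each barrier counted from the reactant at its lowest located minimum, wherever nothing else is named; the geometries were optimised in that medium too.

For the saddle point of this step, the calculation finds a 20.7 kcal/mol barrier at ωB97M-V/def2-TZVP//B3LYP-D3(BJ)/ma-def2-SVP (with p functions on hydrogen) in a conductor-like polarizable continuum model of water, in electronic energy, above the reactant at its lowest located minimum.

The blind forecast of 20.0 kcal/mol for the barrier in electronic energy above the reactant at its lowest located minimum at ωB97M-V/def2-TZVP//B3LYP-D3(BJ)/ma-def2-SVP (with p functions on hydrogen) in a conductor-like polarizable continuum model of water lies 0.7 kcal/mol under the calculated value and counts as a hit.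

We now keep the structures fixed and ask what the same saddle point reads under other levels. Down the column on our board, level after level on the same structures (the saddle point and the minima on both sides, from B3LYP-D3(BJ)/ma-def2-SVP (with p functions on hydrogen)), the barrier in electronic energy above the reactant at its lowest located minimum in a conductor-like polarizable continuum model of water reads 15.5 kcal/mol at B3LYP-D3(BJ)/ma-def2-SVP (with p functions on hydrogen), 13.4 kcal/mol at B3LYP-D3(BJ)/def2-TZVP, 19.0 kcal/mol at M06-2X/def2-TZVP, 17.0 kcal/mol at PBE0-D3(BJ)/def2-TZVP and 20.7 kcal/mol at ωB97M-V/def2-TZVP.

Where does the step lead? We turn to the far end of the path.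

The path ends with an 11.3 kcal/mol reaction energy at ωB97M-V/def2-TZVP//B3LYP-D3(BJ)/ma-def2-SVP (with p functions on hydrogen) in a conductor-like polarizable continuum model of water, in electronic energy, between the minima at the two ends of the path.

The same end also carries an 8.3 kcal/mol reaction energy at B3LYP-D3(BJ)/ma-def2-SVP (with p functions on hydrogen) in a conductor-like polarizable continuum model of water, in electronic energy, between the minima at the two ends of the path.

The two products, set apart, give a 16.5 kcal/mol reaction energy at ωB97M-V/def2-TZVP//B3LYP-D3(BJ)/ma-def2-SVP (with p functions on hydrogen) in a conductor-like polarizable continuum model of water, in electronic energy, between the separate, relaxed molecules of the two sides.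

The blind forecast of -10.0 kcal/mol for the reaction energy in electronic energy between the separate, relaxed molecules of the two sides at ωB97M-V/def2-TZVP//B3LYP-D3(BJ)/ma-def2-SVP (with p functions on hydrogen) in a conductor-like polarizable continuum model of water lies 26.5 kcal/mol under the calculated value.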